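Here is the reaction on the board, `C[O:3][C:5](C)(C)[CH2:2][NH2:9]>>C[O:3][CH2:2][C:5](C)(C)[NH2:9]`, and you begin with the groups at its reacting atoms: C5 carries two methyl groups and the methoxy oxygen O3, and right next to it the methylene carbon C2 carries the amino nitrogen N9. Sorted by what happens to the bonds, this step stands with steps that start from one molecule, from two public data sets, recomputed at one level, in which likewise a carbon-nitrogen bond forms, a carbon-oxygen bond forms, a carbon-nitrogen bond breaks and a carbon-oxygen bond breaks. The sorting looks at the changing bonds and at which of them share an atom, at nothing beyond in the molecule; the members hold up to 9 non-hydrogen atoms.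

What is the reactant, then? It is one open-chain molecule, `C[O:3][C:5](C)(C)[CH2:2][NH2:9]`, a methyl ether and a primary amine at once, with oxygen and nitrogen on neighbouring carbons. C5 bears no hydrogen, and C2 bears two. O3 has its methyl group as its second neighbour, and N9 has two hydrogens. What has to give way? C5-O3 breaks, and C2-N9 breaks. What takes their place? C5-N9 forms and C2-O3 forms, and that gives the product, `C[O:3][CH2:2][C:5](C)(C)[NH2:9]`, with the methoxy group on the methylene carbon and the amino group on the carbon with the two methyl groups. How many atoms take part in the exchange? Four: at the saddle point C2, O3, C5 and N9 form a ring of four atoms.

The two barriers are taken from the minimum at the reactant end of the path; one level serves throughout, B3LYP-D3(BJ)/def2-SVP in the gas phase, for geometries and harmonic frequencies too; in this class one molecule passes through the saddle point. At absolute zero the vibrations still hold energy, the zero-point energy; its change up to the saddle point corrects the electronic barrier. This step's barrier goes from 81.5 kcal/mol in electronic energy to 77.2 kcal/mol with zero-point energy: by -4.3 kcal/mol. 104 steps of the class are counted: their median correction is -4.0 kcal/mol, and four of five run from -4.6 kcal/mol to -2.8 kcal/mol; this step's correction lies inside that range. The rule to carry over: electronic barrier less 4.0 kcal/mol gives the barrier with zero-point energy, within 1.2 kcal/mol for at least four in five counted steps. Checked on this step itself: 77.5 kcal/mol from the rule, 77.2 kcal/mol from the calculation, a distance of 0.3 kcal/mol, inside the margin.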